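Let us start with what we have drawn on the board. The partner `C/[CH:2]=[CH:7]\O` carries a methyl on C2 and a hydroxyl on C7, and these two carbons share the double bond. The other partner, `C=[C:6](C)[NH:9]N`, has a methyl and a methylene end on C6, with N9 attached to C6 and an amino group on N9. In the methyl member, `C=[C:6](C)[N:9](C)N`, a methyl replaces the hydrogen on N9. In both members C6-C2 forms, N9-C7 forms, N9-C6 breaks, and C7-C2 drops to a single bond. The reacting atoms C2, C6, N9 and C7 make a ring of four atoms at the transition state. So the group we vary sits right on N9, an atom that gains one bond and loses another.

The forecaster reasoned that a methyl on N9 would make that nitrogen a somewhat better donor and would help the new bond to C7. The forecaster thought that the same methyl would push N9 against the hydroxyl and the methyl on C2 in the four-centre arrangement. The forecaster judged that this push would outweigh the gain in donor strength. It thought that a hydrogen on N9 could point at the oxygen and help hold the partners in the reactive arrangement. The forecaster concluded that the hydrogen member would have the lower barrier, and it guessed a definite gap in favour of that member.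

The level is ωB97M-V/def2-TZVP//B3LYP-D3(BJ)/def2-SVP in the gas phase and the energies are given in electronic energy, unless something else is named; a barrier is counted from the complex of the two partners. On the ordering of the two members, the blind forecast that the hydrogen member would have the lower barrier does not hold: the barrier in electronic energy above the complex of the two partners at ωB97M-V/def2-TZVP//B3LYP-D3(BJ)/def2-SVP in the gas phase for the methyl member, 64.1 kcal/mol, is lower than that for the hydrogen member, 69.9 kcal/mol. The blind forecast of 2.0 kcal/mol for the gap by which the hydrogen member would lie below the other, both barriers taken in electronic energy above the complex of the two partners at ωB97M-V/def2-TZVP//B3LYP-D3(BJ)/def2-SVP in the gas phase, came out 7.8 kcal/mol too large. Read from one member across to the other, the barrier in electronic energy above the complex of the two partners at ωB97M-V/def2-TZVP//B3LYP-D3(BJ)/def2-SVP in the gas phase of the methyl member lies 5.8 kcal/mol below that of the hydrogen member.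

Now we go through the transition states bond by bond. As we ask how far each bond has come, the bond orders are of Wiberg's kind, in the IAO basis, at B3LYP-D3(BJ)/def2-SVP. The methyl stands on N9. What do we find for N9-C7, the bond this nitrogen is forming? N9-C7 at the transition state of the methyl member, 1.75 Å, is shorter than that bond at the transition state of the hydrogen member, 1.92 Å, and the share of its change in bond order that N9-C7 has made at the transition state of the hydrogen member, 47%, is smaller than that at the transition state of the methyl member, 60%. Then we turn to C6-C2, the new carbon-carbon bond. C6-C2 at the transition state of the methyl member, 2.04 Å, is longer than that bond at the transition state of the hydrogen member, 1.77 Å, and the share of its change in bond order that C6-C2 has made at the transition state of the hydrogen member, 66%, is larger than that at the transition state of the methyl member, 46%. And what of N9-C6, the bond that breaks? The two members are about the same in the N9-C6 distance and the share of its change in bond order that N9-C6 has made, all at the transition state.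

How do the bonds stand against one another inside each member? C6-C2 is further along than N9-C7 at the transition state of the hydrogen member, and at the transition state of the hydrogen member, N9-C6 is less advanced than N9-C7. C6-C2 is further along than N9-C6 at the transition state of the methyl member, and at the transition state of the methyl member, N9-C6 is less advanced than N9-C7. Along the path as a whole, the transition state is central in both members. As for where the step ends, the reaction energy in electronic energy between the minima at the two ends of the path at ωB97M-V/def2-TZVP//B3LYP-D3(BJ)/def2-SVP in the gas phase for the methyl member, -13.2 kcal/mol, is lower than that for the hydrogen member, -11.2 kcal/mol.

Does the barrier go along with the N9-C7 distance at the transition state?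

In this pair the lower barrier in electronic energy above the complex of the two partners at ωB97M-V/def2-TZVP//B3LYP-D3(BJ)/def2-SVP in the gas phase goes with the shorter N9-C7 distance at the transition state.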